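I begin with what the forecaster could see: the structures, the bonds that change, the level and the medium. It could see no number from the calculation. I write the step down now, so that I can read it myself: `C[N:4](O)[CH2:7][C:1](N)(O)[OH:6]>>C[N:4](O)[C:1](N)(O)[CH2:7][OH:6]`.

I read the left side. C1 carries an amino group, a hydroxyl group and the hydroxyl oxygen O6, and it is joined to C7. C7 is a methylene carbon bonded to N4, and N4 carries a methyl group and a hydroxyl group. On the right side, O6 is bonded to C7 and N4 is bonded to C1. So the two heteroatoms trade carbons. C1-O6 and C7-N4 break, and C1-N4 and C7-O6 form. The reacting atoms make a ring of four atoms: C1, O6, C7 and N4. That is the frame, and I commit to it.

Now the forecaster's line of thought. The forecaster pictured a double shift between the two carbons in one motion. The forecaster reasoned that a four-centre exchange would suffer from poor orbital overlap. It reasoned that two strong polar bonds would have to stretch at once. The forecaster concluded that these two costs should push the barrier up. The forecaster reasoned that the amino and hydroxyl groups on C1 should temper this cost. It thought that their lone pairs would ease the stretching of C1-O6. The forecaster judged the two ends of the step to be carbons of similar type. It expected a step close to thermoneutral, and it expected the transition state to stand midway along the path. Both breaking bonds would then sit at partial-bond lengths, with neither severed. It guessed a length for C1-O6 and a slightly longer one for C7-N4. For the barrier it guessed a value typical of concerted exchanges of this kind.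

Now I go to the calculation, one bond at a time. The optimised structures have C1-O6 measuring 1.41 Å at the reactant end of the path and C1-O6 measuring 2.19 Å at the transition state. The forecast of 1.98 Å for C1-O6 was 0.21 Å too short.

Next comes the nitrogen side, with C7-N4 measuring 1.45 Å at the reactant end of the path and C7-N4 measuring 2.01 Å at the transition state. For this bond, the forecast of 2.08 Å for C7-N4 was 0.07 Å too long, which counts as a hit.

I turn to the two bonds being made. The geometry has C7-O6 measuring 1.89 Å and C1-N4 measuring 2.38 Å. Their final values are C7-O6 measuring 1.41 Å at the product end of the path and C1-N4 measuring 1.45 Å. O6 is shared between two carbons here: C1-O6 at the transition state, 2.19 Å, is longer than C7-O6, 1.89 Å.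

Next I ask what moves as the atoms cross over. That motion has a single imaginary frequency of 747i cm-1. C7-O6 makes up 46% of the stretching of the four forming and breaking bonds in the imaginary mode, and C7-N4 makes up 41% of the stretching of the four forming and breaking bonds in the imaginary mode. C1-N4 makes up 7% of the stretching of the four forming and breaking bonds in the imaginary mode, and C1-O6 makes up 6% of the stretching of the four forming and breaking bonds in the imaginary mode.

Time for the energy, and I fix its convention: unless something else is named, an energy here is an electronic energy at ωB97M-V/def2-TZVP on geometries from B3LYP-D3(BJ)/def2-SVP in the gas phase, and a barrier is counted from the minimum at the reactant end of the path. For the balance of the step, the calculation has a reaction energy in electronic energy between the minima at the two ends of the path at ωB97M-V/def2-TZVP//B3LYP-D3(BJ)/def2-SVP in the gas phase that comes to 3.3 kcal/mol. The climb over the four-atom ring comes out as a barrier of 94.9 kcal/mol in electronic energy above the minimum at the reactant end of the path at ωB97M-V/def2-TZVP//B3LYP-D3(BJ)/def2-SVP in the gas phase. The blind forecast of 58.0 kcal/mol for the barrier in electronic energy above the minimum at the reactant end of the path at ωB97M-V/def2-TZVP//B3LYP-D3(BJ)/def2-SVP in the gas phase was 36.9 kcal/mol too low.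

I still owe the bonding, with one convention: charges are IAO charges and bond orders are Wiberg bond orders in the IAO basis, at B3LYP-D3(BJ)/def2-SVP. The two breaking bonds stand at C1-O6 with a bond order of 0.16 at the transition state and C7-N4 with a bond order of 0.38. The two forming bonds stand at C7-O6 with a bond order of 0.42 and C1-N4 with a bond order of 0.18. C1-O6 has made 86% of its change in bond order, and C7-N4 has made 63% of its change in bond order. C7-O6 has made 41% of its change in bond order, and C1-N4 has made 15% of its change in bond order. Along the path C1-N4 lags behind C1-O6, and along the path C7-O6 lags behind C1-O6.

I check the heteroatoms as well. Oxygen comes as O6 with a charge of -0.55 e at the reactant end of the path and O6 with a charge of -0.75 e at the transition state. Nitrogen comes as N4 with a charge of -0.07 e at the reactant end of the path and N4 with a charge of -0.24 e at the transition state.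

Now the whole motion. Along the path the bonds change in one stage. I read off a synchronicity of 0.69 at the transition state. The four forming and breaking bonds have made 51% of their change in bond order on average at the transition state. That leaves the position on the path: the blind forecast that the transition state would be central holds: this is a central transition state.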